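How far does the barrier of this step shift between two kinds of calculation, and what do I allow for on a next step of its class?

Start with the reaction as drawn: `C/[CH:1]=[CH:9]/[CH2:5][O:7]/[CH:2]=[CH:3]/c1ccncc1>>C[C@H:1]([CH:9]=[CH2:5])[C@@H:3](c1ccncc1)[CH:2]=[O:7]`.

As drawn, from left to right, this step is a Claisen-type [3,3]-sigmatropic rearrangement of an allyl vinyl or allyl aryl ether, sulfide or amine.

Look first at the groups around the reacting atoms. The reactant is a single open-chain ether, and its oxygen, O7, carries two different carbon chains. On one side stands the methylene carbon C5, joined to C9. C9 bears one hydrogen and is double-bonded to C1, which carries one hydrogen and a methyl group. The methyl group and C5 are drawn trans across C9-C1. On the other side of O7 stands C2, which bears one hydrogen and is double-bonded to C3. C3 carries one hydrogen and a pyridine ring, attached through the ring carbon opposite the ring nitrogen, and that ring and O7 are drawn trans across C3-C2. The pyridine ring takes part in none of the bond changes.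

Six bonds change in this step. The O7-C5 bond breaks, and the new C3-C1 bond forms. The C2-O7 bond rises to a double bond, and so does C5-C9. C3-C2 drops to a single bond, and so does C9-C1. At the saddle point, the reacting atoms form a ring of six atoms, in a boat shape.

The product is an aldehyde with the new C3-C1 bond at its centre. C2 is now the aldehyde carbon on C3, which keeps the pyridine ring and its hydrogen. C1 keeps its methyl group and its hydrogen and now bears a terminal vinyl group, made up of C9 and C5. C1 and C3 are both drawn with a defined configuration.

On geometries from B3LYP-D3(BJ)/def2-SVP throughout: electronic energies in the gas phase, with barriers from the reactant at its lowest located minimum.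

27.3 kcal/mol at B3LYP-D3(BJ)/def2-SVP, 25.5 kcal/mol at B3LYP-D3(BJ)/def2-TZVP: this step's barrier moves by -1.8 kcal/mol between the two.

The 2,091 steps of its class computed alike show -1.3 kcal/mol in the median for that change, eight of ten between -2.2 kcal/mol and -0.1 kcal/mol: this step lies inside that span.

The barrier at B3LYP-D3(BJ)/def2-SVP with the class's median added came within 1.2 kcal/mol of the barrier at B3LYP-D3(BJ)/def2-TZVP in eight of ten or more of these steps: allow for as much on a next step of the class.

Held against this step: the sum, 26.0 kcal/mol, lies 0.5 kcal/mol from the barrier at B3LYP-D3(BJ)/def2-TZVP, 25.5 kcal/mol: inside the allowance.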